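The question is how high the barrier of the step `[BH3-:1][NH3+:3].Cc1cccc([C:9](C)=[O:7])c1>>[BH2:1][NH2:3].Cc1cccc([C@@H:9](C)[OH:7])c1` stands and what its transition state looks like.

The forecaster could see the structures, the bonds that change, the level and the medium; it could see no number of the calculation. As drawn, from left to right, this step is a transfer of two hydrogens from an amine borane to a carbonyl group. Partner A is `[BH3-:1][NH3+:3]`, which bears B1, N3, H3 and H1, and partner B is `C[C:9](=[O:7])c1cccc(C)c1`, which bears O7 and C9. As drawn, B1 carries a formal negative charge and N3 a formal positive charge, and these two atoms are bonded to each other. B1 bears H1, and N3 bears H3. In partner B, C9 is doubly bonded to O7 and joined to a methyl group and to the ring, which carries a second methyl group meta to it. In the drawing, H3-O7 and H1-C9 form, H3-N3 and B1-H1 break, and C9-O7 drops to a single bond.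

The forecaster reasoned that H1 on boron should be hydridic and H3 on nitrogen protic. It reasoned that C9 should be electrophilic and O7 basic. The forecaster pictured one cyclic transition structure in which H1 would pass to C9 while H3 would pass to O7. It judged that the transfer to carbon should be the harder event and should lead. It expected the proton to reach O7 only once negative charge had accumulated there. The forecaster reasoned that conjugation with the aryl ring and the meta methyl group should both raise the barrier. It expected a barrier typical of the uncatalysed reduction of an aryl ketone by an amine borane. The forecaster expected H3-N3 to lag in its stretching and the new H3-O7 contact to stay long. It concluded that the transition state should be central with one bond pair roughly midway and the other lagging.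

Now the height of the barrier. Unless something else is named, an energy here is an electronic energy at ωB97M-V/def2-TZVP on geometries from B3LYP-D3(BJ)/def2-SVP in the gas phase, and a barrier is counted from the complex of the two partners. On the geometries optimised at B3LYP-D3(BJ)/def2-SVP, the saddle point's and those of the minima on both sides, the barrier in electronic energy above the complex of the two partners in the gas phase comes to 16.7 kcal/mol at B3LYP-D3(BJ)/def2-SVP, 17.5 kcal/mol at B3LYP-D3(BJ)/def2-TZVP, 18.5 kcal/mol at M06-2X/6-31G(d), 17.7 kcal/mol at ωB97X-D/def2-SVP and 19.0 kcal/mol at ωB97M-V/def2-TZVP. The blind forecast of 24.0 kcal/mol for the barrier in electronic energy above the complex of the two partners at ωB97M-V/def2-TZVP//B3LYP-D3(BJ)/def2-SVP in the gas phase came out 5.0 kcal/mol too high. The step as a whole comes with a reaction energy of -13.8 kcal/mol in electronic energy between the minima at the two ends of the path at ωB97M-V/def2-TZVP//B3LYP-D3(BJ)/def2-SVP in the gas phase.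

Next comes the geometry of the saddle point. For the hydrogen arriving at oxygen, the optimised structure has H3-O7 measuring 1.31 Å at the transition state. The forecast of 1.55 Å for H3-O7 came out 0.24 Å too long. On the nitrogen side of the same hydrogen, the path starts from H3-N3 measuring 1.04 Å at the reactant end of the path and reaches H3-N3 measuring 1.18 Å at the transition state. The forecast of 1.12 Å for H3-N3 came out 0.06 Å too short, which counts as a hit. The other hydrogen starts from B1-H1 measuring 1.23 Å at the reactant end of the path and reaches B1-H1 measuring 1.36 Å at the transition state. At that same point the carbon side shows H1-C9 measuring 1.41 Å.

How far each bond has come is a matter of bond order: the charges are IAO charges and the bond orders are of Wiberg's kind, in the IAO basis, at B3LYP-D3(BJ)/def2-SVP. For the two new bonds, the bond order of H3-O7 at the transition state, 0.34, is smaller than that of H1-C9, 0.40. For the two old ones, the bond order of H3-N3 at the transition state, 0.55, and that of B1-H1, 0.52, are about the same. Measured against the whole path, H3-O7 stands at 34% of its change in bond order at the transition state, and H3-N3 stands at 34% of its change in bond order. On the hydrogen that travels to carbon, H1-C9 stands at 44% of its change in bond order, and B1-H1 stands at 47% of its change in bond order. Along the path the bonds change in one stage. On average the four forming and breaking bonds stand at 39% of their change in bond order at the transition state. The blind forecast that the transition state would be central does not hold: this is an early transition state.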